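The groups at the reacting atoms can be read off the step as drawn: `C/[N:7]=[CH:6]\C.C[CH2:4][CH2:9][NH2:3]>>[NH:3]=[CH2:9].C[NH:7][CH:6](C)[CH2:4]C`. Steps of two public data sets, computed anew, with the same pattern of forming, breaking and order-changing bonds between the same elements make up its class. The imine `C/[CH:6]=[N:7]\C` has a methyl group on each end of its double bond: N7 bears a methyl group and is doubly bonded to C6, and C6 bears a methyl group and one hydrogen. The amine `C[CH2:4][CH2:9][NH2:3]` is propylamine, a primary amine. Its nitrogen, N3, bears two hydrogens, one of them H3, and is joined to the methylene carbon C9. C9 is joined to a second methylene carbon, C4, and C4 bears the terminal methyl group of the chain. Neither reactant contains a ring, and neither bears a formal charge.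

Two bonds form and two bonds break. C9-C4 breaks and C4-C6 forms, so C4 passes with its methyl group from C9 to C6. N3-H3 breaks and H3-N7 forms, so H3 passes from N3 to N7. In the same step, C6-N7 drops to a single bond and C9-N3 rises to a double bond. At the saddle point, the reacting atoms C4, C6, N7, H3, N3 and C9 form a ring of six atoms. The amine's nitrogen and its adjacent carbon leave as methanimine, `[CH2:9]=[NH:3]`, in which C9 bears two hydrogens and N3 bears one. The other product, `C[CH2:4][CH:6](C)[NH:7]C`, is a secondary amine: C6 now bears an ethyl group as well as its methyl group and hydrogen, and N7 now bears the former H3 as well as its methyl group.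

The geometries come from B3LYP-D3(BJ)/def2-SVP; the barriers, electronic energies in the gas phase, count from the separated molecules. At M06-2X/def2-TZVP this step's barrier is 75.1 kcal/mol, at ωB97M-V/def2-TZVP 76.5 kcal/mol: a move by +1.4 kcal/mol. Eight of ten of the 88 steps of its class computed alike show a move between +0.4 kcal/mol and +2.6 kcal/mol, with a median of +1.9 kcal/mol: this step lies inside that span. In eight of ten or more of these steps the class's median, added to the barrier at M06-2X/def2-TZVP, gave the barrier at ωB97M-V/def2-TZVP to within 1.5 kcal/mol: on a next step of the class computed alike allow for that much. This step's own sum, 77.0 kcal/mol, misses its barrier at ωB97M-V/def2-TZVP by 0.5 kcal/mol: within the allowance; without the median added the miss is 1.4 kcal/mol; this step is itself among the 88 steps counted.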